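`F[C:4]1=[CH:3][CH2:1][N:9]=[N:7][C@H:2]1c1ccccc1>>F/[C:4]([CH:3]=[CH2:1])=[CH:2]\c1ccccc1.[N:9]#[N:7]`

`CC[C:4]1=[CH:3][CH2:1][N:9]=[N:7][C@H:2]1c1ccccc1>>CC/[C:4]([CH:3]=[CH2:1])=[CH:2]\c1ccccc1.[N:9]#[N:7]`

As drawn, from left to right, either reaction is a retro-Diels-Alder loss of dinitrogen from a 3,6-dihydropyridazine to a diene.

Common to the fluoro member and the ethyl member is the skeleton of the reactant: a six-membered ring of four carbons and two adjacent nitrogen atoms, with a phenyl group on one of the carbons. Going round the ring as drawn, C1 is a methylene carbon bonded to N9, N9 is doubly bonded to N7, and N7 is bonded to C2, which carries the phenyl group and one hydrogen and is the one stereocentre drawn. C2 is bonded to C4, C4 is doubly bonded to C3, and C3 is bonded to C1. In both members C1-N9 and C2-N7 break, and the ring opens. In the same step C1-C3 and C4-C2 each rise to a double bond, C3-C4 drops to a single bond, and N7-N9 rises to a triple bond. The one group that differs sits on C4: a fluorine atom in the fluoro member, an ethyl group in the ethyl member. C4 carries neither breaking bond; it stands next to C2, an end of C2-N7, and is itself an end of C3-C4 and C4-C2. The products are dinitrogen, holding N7 and N9, and an open-chain diene with C1 as its methylene end, the phenyl group on C2 and the varied group still on C4.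

Both members' barriers are counted from the reactant at its lowest located minimum; every barrier below is an electronic energy in the gas phase; the geometries come from B3LYP-D3(BJ)/def2-SVP for both levels; gaps of 1.0 kcal/mol or less are left uncalled. At B3LYP-D3(BJ)/def2-SVP, the fluoro member has a barrier of 6.7 kcal/mol and the ethyl member one of 9.2 kcal/mol: the two lie 2.5 kcal/mol apart, and the fluoro member has the lower barrier. For the fluoro member the barrier at B3LYP-D3(BJ)/def2-TZVP is 5.8 kcal/mol, for the ethyl member it is 7.2 kcal/mol: the two lie 1.4 kcal/mol apart, and the fluoro member has the lower barrier. The fluoro member's barrier moves by -0.9 kcal/mol from B3LYP-D3(BJ)/def2-SVP to B3LYP-D3(BJ)/def2-TZVP, the ethyl member's by -2.0 kcal/mol; the gap, the ethyl member's barrier less the fluoro member's, goes from +2.5 kcal/mol to +1.4 kcal/mol: a move of 1.1 kcal/mol. Across 315 counted pairs of 253 reactions in this class, 1.6 kcal/mol is the median size of a barrier's move and 0.3 kcal/mol that of a gap's; eight of ten gaps move by 0.7 kcal/mol or less; where the gap is called at B3LYP-D3(BJ)/def2-SVP, in 144 pairs, the order holds at B3LYP-D3(BJ)/def2-TZVP in 123, turns in none and is too close to call in 21; this pair is among those counted. When a further pair of the class is taken up, the gap at B3LYP-D3(BJ)/def2-SVP carries over to B3LYP-D3(BJ)/def2-TZVP as it is, within 0.7 kcal/mol in eight cases of ten; a barrier by itself moves by 1.6 kcal/mol in the median, at least twice as far as a gap (0.3 kcal/mol); how true either level is lies outside these numbers. Worked on this pair: a move of 1.1 kcal/mol, beyond the allowance of 0.7 kcal/mol; the order of the two holds, with the fluoro member the lower at B3LYP-D3(BJ)/def2-SVP as at B3LYP-D3(BJ)/def2-TZVP.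

How often such an estimate holds was counted on some computed cases of the class; for further cases it may hold less often.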